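`CC(=O)[C:1](C)=[N+:6]=[N-:3].N#CC[N:7]=[CH2:9]`

The carbon C1 of the diazo group carries a methyl group and an acetyl group, and the carbonyl carbon of the acetyl group is bonded directly to C1. In the partner molecule, the nitrogen N7 carries a cyanomethyl group, and the carbon C9 is a methylene end with two hydrogens. The reaction as drawn is `CC(=O)[C:1](C)=[N+:6]=[N-:3].N#CC[N:7]=[CH2:9]>>CC(=O)[C@@:1]1(C)[N:6]=[N:3][N:7](CC#N)[CH2:9]1`. The step drawn here, read from left to right, is a 1,3-dipolar cycloaddition of a diazo compound to an imine.

In `CC(=O)[C:1](C)=[N+:6]=[N-:3]` the atoms C1, N6 and N3 stand in a row, joined by two double bonds as drawn, with a formal positive charge on the middle atom N6 and a formal negative charge on the terminal atom N3. C1 bears no hydrogen. In `[CH2:9]=[N:7]CC#N` a double bond joins N7 to C9, and a methylene group separates the cyano group from N7. Two bonds form: C1-C9 joins the diazo carbon to the methylene end of the imine, and N3-N7 joins the terminal diazo nitrogen to the imine nitrogen. C1-N6 drops to a single bond, and C9-N7 drops to a single bond. No bond of the drawn structures breaks.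

The product `CC(=O)[C@:1]1(C)[CH2:9][N:7](CC#N)[N:3]=[N:6]1` has a new five-membered ring of C1, N6, N3, N7 and C9, with N6 and N3 joined by the ring's one double bond and no formal charges. C1 is a stereocentre bearing the methyl group, the acetyl group, N6 and C9, and N7 bears the cyanomethyl group, N3 and C9.

Geometries from B3LYP-D3(BJ)/def2-SVP; on them electronic energies in the gas phase, barriers from the separated molecules. At B3LYP-D3(BJ)/def2-SVP this step's barrier is 13.6 kcal/mol, at ωB97M-V/def2-TZVP 16.0 kcal/mol: a move by +2.4 kcal/mol. The class's own record, 54 steps computed alike: a median move of +3.2 kcal/mol, eight of ten from +2.0 kcal/mol to +4.2 kcal/mol: this step lies inside that span. The barrier at B3LYP-D3(BJ)/def2-SVP with the class's median added came within 1.2 kcal/mol of the barrier at ωB97M-V/def2-TZVP in eight of ten or more of these steps: allow for as much on a next step of the class. For this step the sum is 16.8 kcal/mol and the barrier at ωB97M-V/def2-TZVP 16.0 kcal/mol: 0.8 kcal/mol apart, within the allowance; without the median added the miss is 2.4 kcal/mol; this step is itself among the 54 steps counted.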